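Take the step `C[CH2:5][O:1][CH2:8][N:6](O)C#N>>[O:1]=[CH2:8].C[CH2:5][N:6](O)C#N`. The class of this step gathers steps that start from one molecule, drawn from two public data sets and recomputed alike, in each of which, as here, a carbon-nitrogen bond forms, a carbon-nitrogen bond breaks, a carbon-oxygen bond breaks and a carbon-oxygen single bond becomes a double bond. For the class it counts which bonds change and which of them share an atom, nothing else in the molecule; no member has more than 10 non-hydrogen atoms.

The bonds to make and break are these: C5-N6 forms, C5-O1 breaks, C8-N6 breaks, and C8-O1 rises to a double bond. The starting material is one open-chain, uncharged molecule, and all four changes lie among the atoms C5, O1, C8 and N6. O1 is an ether oxygen with two carbon neighbours, C5 and C8. C5 is the methylene carbon of an ethyl group, so it carries a methyl group and two hydrogens. C8 is a second methylene carbon, with two hydrogens, and it links O1 to N6. N6 is a three-coordinate nitrogen bonded to C8, to a hydroxyl oxygen and to the carbon of a cyano group. At the saddle point the reacting atoms form a ring of four atoms. Two molecules come out of the step. One is formaldehyde, where C8 bears its two hydrogens and a double bond to O1. The other is a cyanamide, where N6 bears the ethyl group through C5 in place of the methylene link to the ether oxygen.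

Counted from the minimum at the reactant end of the path: electronic energies, gas phase, geometries from B3LYP-D3(BJ)/def2-SVP throughout. At B3LYP-D3(BJ)/def2-SVP this step's barrier is 76.0 kcal/mol, at ωB97M-V/def2-TZVP 78.6 kcal/mol: a move by +2.6 kcal/mol. Of its class 128 steps are computed alike: for them that move has a median of +1.0 kcal/mol, and eight of ten lie between -1.4 kcal/mol and +4.9 kcal/mol: this step lies inside that span. Here the allowance outweighs the class's median move, +1.0 kcal/mol; the barrier at ωB97M-V/def2-TZVP of a next step computed alike is estimated by its barrier at B3LYP-D3(BJ)/def2-SVP with the class's median added, give or take 3.9 kcal/mol: the sum lay that near in eight of ten or more of the steps counted. This step's own barriers, 76.0 kcal/mol at B3LYP-D3(BJ)/def2-SVP and 78.6 kcal/mol at ωB97M-V/def2-TZVP, differ by 2.6 kcal/mol; adding the median gives 77.0 kcal/mol and leaves 1.6 kcal/mol: within the allowance. This step is one of the 128 steps counted.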